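Start with what sits on the reacting atoms, as drawn in `N[C:2](O)=[O:3].N/[CH:5]=[CH:1]\N>>N[C:2]1(O)[O:3][CH:5](N)[CH:1]1N`: C2 carries an amino group and a hydroxyl group beside its double bond to O3, and C1 and C5 each carry one amino group and one hydrogen. The bonds that change in this step: a carbon-carbon bond forms, a carbon-oxygen bond forms, a carbon-carbon double bond becomes a single bond and a carbon-oxygen double bond becomes a single bond; the members of its class, steps that start from two molecules, drawn from a public data set and recomputed here, share this pattern. Of a structure only the changing bonds, and which of them have an atom in common, decide on membership; 10 non-hydrogen atoms is the largest member's size.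

Note to self on the partners. The first molecule is carbamic acid, with C2 as its carbonyl carbon and O3 as its carbonyl oxygen. The second is an alkene with one amino group on each carbon, and the two amino groups stand on the same side of the C1-C5 double bond as drawn. Pairing the atoms across the two molecules: the carbonyl carbon goes to one alkene carbon, and the carbonyl oxygen goes to the other. The new bonds are C2-C1 and O3-C5. C1-C5 drops to a single bond, and C2-O3 drops to a single bond. The product, `N[CH:5]1[O:3][C:2](N)(O)[CH:1]1N`, is an oxetane, a four-membered ring running C2, O3, C5, C1. C2 now has four single bonds, to the amino group, the hydroxyl group, O3 and C1. O3 is the ring oxygen between C2 and C5. C5 now bears O3 beside its amino group and hydrogen, and C1 now bears C2 beside its own amino group and hydrogen.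

Geometries from B3LYP-D3(BJ)/def2-SVP; on them electronic energies in the gas phase, barriers from the separated molecules. -2.0 kcal/mol: by so much this step's barrier moves from M06-2X/def2-TZVP, 38.1 kcal/mol, to ωB97M-V/def2-TZVP, 36.1 kcal/mol. Among the 193 steps of its class computed alike the median move is -1.5 kcal/mol; between -2.3 kcal/mol and -0.9 kcal/mol lie eight of ten: this step lies inside that span. For a next step of this class computed alike, add the class's median to its barrier at M06-2X/def2-TZVP and allow 0.8 kcal/mol either way for the barrier at ωB97M-V/def2-TZVP: the sum lay that near in eight of ten or more of the steps counted. Taken as it is, this step's barrier at M06-2X/def2-TZVP misses the one at ωB97M-V/def2-TZVP by 2.0 kcal/mol; the class's median added gives a sum of 36.6 kcal/mol, 0.5 kcal/mol away: within the allowance. The 193 steps counted include this step.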